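For the step `COc1cccc([C:6](=O)[O:1]/[CH:8]=[CH:5]\[CH:3]=[N:7]\C)c1>>COc1cccc([C:6](=O)[N:7](C)/[CH:3]=[CH:5]\[CH:8]=[O:1])c1`, which bonds change between which atoms, and what is its barrier?

The acyl carbon C6 carries a doubly bonded oxygen and a benzene ring, and that ring has a methoxy group meta to C6. C6 is also joined to O1, the ester oxygen, and O1 is bonded to the vinyl carbon C8, at one end of a chain of five atoms: O1, C8, C5, C3, N7. C8, C5 and C3 each bear one hydrogen. C5-C8 is a double bond, with O1 and C3 cis across it. N7-C3 is the double bond of an imine, and the methyl group on N7 stands trans to C5 across it. The reactant is an enol ester whose alkene carbon C5 carries the imine carbon C3.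

The step drawn here, read from left to right, is a 1,5-shift of an acyl group from oxygen to nitrogen.

The group that shifts is the unit of C6, its carbonyl oxygen and the substituted benzene ring. Two bonds are involved in the transfer: N7-C6 forms and O1-C6 breaks. Along the chain, C8-O1 rises to a double bond, C5-C8 drops to a single bond, C3-C5 rises to a double bond and N7-C3 drops to a single bond. The five atoms of the chain stay in the same sequence. In the product, N7 bears C6, C3 and the methyl group as the nitrogen of a tertiary amide. O1 and C8 form an aldehyde group, with C8 keeping its hydrogen. N7 and C8 stand cis across the new C3-C5 double bond.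

On geometries from B3LYP-D3(BJ)/def2-SVP throughout: electronic energies in the gas phase, with barriers from the reactant at its lowest located minimum. The barrier of this step: 15.6 kcal/mol at B3LYP/def2-SVP; 12.9 kcal/mol at B3LYP-D3(BJ)/def2-SVP; the move, -2.7 kcal/mol. Its class, 96 steps computed alike, has a median of -2.5 kcal/mol for that change, with eight of ten from -4.8 kcal/mol to -0.6 kcal/mol: this step lies inside that span. A next step of this class computed alike: its barrier at B3LYP/def2-SVP plus the class's median, give or take 2.3 kcal/mol, is what to expect at B3LYP-D3(BJ)/def2-SVP: it held in eight of ten or more of these steps. This step's own sum, 13.1 kcal/mol, misses its barrier at B3LYP-D3(BJ)/def2-SVP by 0.2 kcal/mol: within the allowance; with nothing added the two barriers lie 2.7 kcal/mol apart; this step is one of the 96 steps counted.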